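A: The forecaster had the drawn structures, the bonds that change, the level of theory and the medium. It had no number of the calculation: no energy, no length, no bond order. The reaction in front of it is `N/[N:8]=[C:5](\O)[CH2:7][CH:4]=O>>N[N:8]([CH:4]=O)[C:5](O)=[CH2:7]`.

B: Read the drawing for me.

A: C4 is the formyl carbon, and on the left it is bonded to C7. C7 is bonded to C5, which carries the hydroxyl group and is double-bonded to N8. N8 carries an amino group. On the right C4 sits on N8, and C5 is double-bonded to C7. So C7-C4 breaks, C4-N8 forms, C5-N8 drops to a single bond and C7-C5 rises to a double bond. The atoms C4, C7, C5 and N8 make a ring of four atoms at the transition state.

B: How did the forecaster picture that shift?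

A: The forecaster pictured the lone pair of N8 adding to C4, with C7-C4 stretching and its electrons flowing toward C5.

B: And what should that cost?

A: The forecaster judged that the four-membered ring would be costly. It reasoned that the imine nitrogen would have to twist its lone pair toward C4. It thought the bond being broken would be a plain carbon-carbon single bond of no special weakness.

B: Was anything expected to help?

A: The forecaster reasoned that the amino group would push electron density onto N8. It argued that the hydroxyl group on C5 would support the developing enol. The forecaster concluded that the costs would weigh heavier than this help.

B: And the shape at the top of the climb?

A: The forecaster expected both partial bonds to be long and of similar extent. It reasoned that C4-N8 would be the shorter of the two because carbon-nitrogen bonds should be shorter by nature. The forecaster argued that the symmetry of the shift would make the transition state central.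

B: Now the calculation. Is there an intermediate on the way?

A: In the calculation, the path has a single stage. The motion across the top comes with a single imaginary frequency of 396i cm-1. C7-C4 makes up 90% of the stretching of the two forming and breaking bonds in the imaginary mode, and C4-N8 makes up 10% of the stretching of the two forming and breaking bonds in the imaginary mode.

B: How high is the top?

A: Energies are given in electronic energy at ωB97M-V/def2-TZVP//B3LYP-D3(BJ)/def2-SVP in the gas phase, unless something else is named, and a barrier is counted from the minimum at the reactant end of the path. The computed climb comes to a 49.7 kcal/mol barrier in electronic energy above the minimum at the reactant end of the path at ωB97M-V/def2-TZVP//B3LYP-D3(BJ)/def2-SVP in the gas phase. The blind forecast of 38.0 kcal/mol for the barrier in electronic energy above the minimum at the reactant end of the path at ωB97M-V/def2-TZVP//B3LYP-D3(BJ)/def2-SVP in the gas phase came out 11.7 kcal/mol too low.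

B: And the two ends of the path against each other?

A: The step has a reaction energy in electronic energy between the minima at the two ends of the path at ωB97M-V/def2-TZVP//B3LYP-D3(BJ)/def2-SVP in the gas phase that comes to -0.1 kcal/mol.

B: Take the bond that goes.

A: The optimised structures have C7-C4 at 1.52 Å at the reactant end of the path, and then C7-C4 at 2.13 Å at the transition state. The forecast of 2.05 Å for C7-C4 came out 0.08 Å too short, which counts as a hit.

B: The bond that comes?

A: Here the geometry gives C4-N8 at 1.55 Å. The forecast of 1.95 Å for C4-N8 came out 0.40 Å too long. The end point of this bond is C4-N8 at 1.39 Å at the product end of the path.

B: Where does the charge go along the way?

A: The charges are IAO charges and the bond orders are of Wiberg's kind, in the IAO basis, at B3LYP-D3(BJ)/def2-SVP. The atom C7 carries -0.32 e on C7 at the reactant end of the path, and then -0.53 e on C7 at the transition state. The atom N8 carries -0.23 e on N8 at the reactant end of the path, and then -0.04 e on N8 at the transition state. The atom C4 carries 0.28 e on C4 at the reactant end of the path, and then 0.28 e on C4 at the transition state.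

B: How far has the bonding changed at the top?

A: The computed bond orders are C4-N8 with a bond order of 0.76 and C7-C4 with a bond order of 0.43. Beside them stand C7-C5 with a bond order of 1.15 and C5-N8 with a bond order of 1.50. C4-N8 has covered 65% of the way to its product bond order, and C7-C4 has covered 57% of the way to its product bond order. The two forming and breaking bonds have made 61% of their change in bond order on average, with a synchronicity of 0.93 at the transition state. The blind forecast that the transition state would be central does not hold: this is a late transition state.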